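Which bonds have to change in `c1cccc(c1)-n1c([c:1]c(C(C)(C)C)n1)N(C[CH:5]=[CH2:4])C(Nc1ccncc1)=O>>[CH:5]1CN(C(Nc2ccncc2)=O)c2[c:1]([CH2:4]1)c(C(C)(C)C)nn2-c1ccccc1`? No bond breaks as drawn. C4-C1 forms, and C4-C5 drops to a single bond. The step is an attack of an aryl radical on an allyl group that makes a six-membered ring.

What stands next to the reacting atoms has to be read off the drawing. C1 is the radical carbon of a five-membered ring that holds two nitrogens. One neighbour of C1 carries the tert-butyl group, and the other carries a nitrogen of the urea unit. That nitrogen also bears the allyl group, whose terminal carbon is C4 and whose inner carbon is C5. A ring nitrogen bears a phenyl group, and the second urea nitrogen bears a pyridyl group. In the product, C5 is the radical carbon.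

Two things have to be known about the transition state. How far apart are C4 and C1 there? And how long is C4-C5 there? A reference for the second question comes from the reactant, whose computed structure has C4-C5 at 1.32 Å in the path's first minimum. The transition state shows C4-C1 measuring 2.35 Å at the saddle point, beside C4-C5 measuring 1.35 Å in the transition state. And the product? Its structure has C4-C1 of length 1.50 Å at the end of the path, beside C4-C5 of length 1.49 Å at the product end.

Lengths carry no energy, so the energies come next. For these, the zero is the minimum at the start of the path, with gas-phase free energy (298 K and 1 atm, low modes after Grimme). The neural network potential OrbMol v2 produced energies and structures. How high is the climb? The computation yields a barrier that comes to 5.0 kcal/mol. And what separates reactant and product? The step comes out with a -41.0 kcal/mol reaction energy from the first minimum to the last. The barrier belongs to a single starting conformer. The potential approximates ωB97M-V with def2-TZVPD.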